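`[BH3-:3][NH3+:9].C[C:1](C1CCC1)=[O:2]`

First thought on seeing the structures: boron should be hydridic because of its negative formal charge, and nitrogen should be protic because of its positive one. As drawn, B3 carries the negative formal charge and N9 the positive one, and the two atoms share a single bond. On the other molecule, C1 bears a methyl group and a four-membered ring and is doubly bonded to O2.

The step drawn here, read from left to right, is a transfer of two hydrogens from an amine borane to a carbonyl group.

Partner A is `[BH3-:3][NH3+:9]`, which bears B3, H9, H3 and N9, and partner B is `C[C:1](=[O:2])C1CCC1`, which bears C1 and O2. Reading the change off the drawing, H3-C1 and H9-O2 form, B3-H3 and H9-N9 break, and C1-O2 drops to a single bond. In the alcohol as drawn, C1 bears the former H3, O2, the methyl group and the ring, and O2 bears the former H9. Boron and nitrogen stay joined in the other product, with two hydrogens left on each. The products carry no formal charges as drawn.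

The forecaster reasoned that the polarised carbonyl bond would line up with the two hydrogens, with the hydride going to the electrophilic carbon and the proton to the nucleophilic oxygen. The forecaster reasoned that the methyl group and the ring would both push electron density toward C1. It reasoned that C1 would then be a weaker hydride acceptor than an aldehyde or an activated ketone. The barrier should therefore sit above that of simple aldehydes. The forecaster assumed that the ring would behave much like an isopropyl substituent, and it assumed that the ring would move the barrier neither way. From two hydrogens to organise in one step, with no solvent or catalyst, the forecaster inferred a figure for the barrier.

The forecaster expected B3-H3 to stretch readily because that bond would be weak and long to begin with. It reasoned that N9 would keep H9 fairly tightly, so that H9-N9 would stretch only moderately. The forecaster assumed a reaction that would release a moderate amount of energy, and it concluded that the transition state would be central.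

Now the calculation, starting with the energies. The level is ωB97M-V/def2-TZVP//B3LYP-D3(BJ)/def2-SVP in the gas phase and the energies are given in electronic energy, unless something else is named; a barrier is counted from the complex of the two partners. How high is the climb from the complex? With the saddle point and the minima on both sides kept as optimised at B3LYP-D3(BJ)/def2-SVP, the barrier in electronic energy above the complex of the two partners in the gas phase comes to 12.9 kcal/mol at B3LYP-D3(BJ)/def2-SVP, 14.9 kcal/mol at B3LYP-D3(BJ)/def2-TZVP, 14.2 kcal/mol at M06-2X/6-311+G(d,p), 15.6 kcal/mol at M06-2X/6-31G(d) and 17.0 kcal/mol at ωB97M-V/def2-TZVP. The blind forecast of 25.0 kcal/mol for the barrier in electronic energy above the complex of the two partners at ωB97M-V/def2-TZVP//B3LYP-D3(BJ)/def2-SVP in the gas phase came out 8.0 kcal/mol too high. Over the whole step the calculation has a -12.1 kcal/mol reaction energy in electronic energy between the minima at the two ends of the path at ωB97M-V/def2-TZVP//B3LYP-D3(BJ)/def2-SVP in the gas phase. What does the climb cost each molecule? The electronic distortion energy of partner B at B3LYP-D3(BJ)/def2-SVP in the gas phase, 15.2 kcal/mol, is smaller than that of partner A, 22.5 kcal/mol. Set against those costs is an electronic interaction energy of -37.9 kcal/mol between the two distorted partners at the transition state at B3LYP-D3(BJ)/def2-SVP in the gas phase.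

Next the saddle point itself. By bond order is meant the Wiberg bond order in the IAO basis, by charge the IAO charge, at B3LYP-D3(BJ)/def2-SVP. Start at boron. The path starts with B3-H3 at 1.22 Å at the reactant end of the path and passes through B3-H3 at 1.36 Å at the transition state. The forecast of 1.40 Å for B3-H3 came out 0.04 Å too long, which counts as a hit. On the nitrogen side the optimised structures run from H9-N9 at 1.03 Å at the reactant end of the path to H9-N9 at 1.18 Å at the transition state. The forecast of 1.17 Å for H9-N9 came out 0.01 Å too short, which counts as a hit. The receiving atoms come next. On oxygen the path passes through H9-O2 at 1.32 Å and ends with H9-O2 at 0.97 Å at the product end of the path. On carbon it passes through H3-C1 at 1.41 Å at the transition state and ends with H3-C1 at 1.11 Å at the product end of the path.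

Charge moves as well. Partner A has given up 0.23 e of charge at the transition state, and partner B has taken up 0.23 e of charge at the transition state. At boron the path starts with -0.35 e on B3 at the reactant end of the path and passes through -0.18 e on B3 at the transition state. At oxygen it starts with -0.43 e on O2 at the reactant end of the path and passes through -0.55 e on O2 at the transition state. On the frontier orbitals, the gap from the HOMO of partner A to the LUMO of partner B at B3LYP-D3(BJ)/def2-SVP, 6.9 eV, and the gap from the HOMO of partner B to the LUMO of partner A at B3LYP-D3(BJ)/def2-SVP, 6.9 eV, are about the same.

Final question: how far have the bonds come? For the two breaking bonds, the bond order of H9-N9 at the transition state, 0.56, and that of B3-H3, 0.53, are about the same. For the two forming bonds, the bond order of H9-O2 at the transition state, 0.33, is smaller than that of H3-C1, 0.40. At the transition state, H9-O2 and H9-N9 are about equally far along, and B3-H3 and H3-C1 are about equally far along at the transition state. Along the path the bonds change in one stage. On average the four forming and breaking bonds stand at 39% of their change in bond order at the transition state. The blind forecast that the transition state would be central does not hold: this is an early transition state.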